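As drawn in `O=[C:8]1[CH2:3][C:5](c2ccccn2)=[C:9](Cl)[CH2:7][O:4]1>>O=[C:8]=[O:4].Cl[C:9]([C:5](c1ccccn1)=[CH2:3])=[CH2:7]`, a pyridine ring sits on C5, joined through the carbon next to its nitrogen, and a chlorine atom sits on C9. The step drawn here, read from left to right, is a retro-hetero-Diels-Alder loss of carbon dioxide from a 3,6-dihydro-2-pyranone to a diene.

The reactant `O=[C:8]1[CH2:3][C:5](c2ccccn2)=[C:9](Cl)[CH2:7][O:4]1` is a six-membered ring of C8, C3, C5, C9, C7 and O4, and its one ring double bond lies between C5 and C9. C8 is the carbonyl carbon of a cyclic ester: it carries an exocyclic oxygen and is bonded to the ring oxygen O4 and to C3. C3 and C7 are the two methylene groups of the ring. C3 lies between C8 and C5, and C7 lies between C9 and O4. Each alkene carbon carries one substituent and no hydrogen, and each methylene carbon has one alkene carbon as a neighbour and one atom of the ester group as the other. The ester group, C8 with its two oxygens, is tied to the remaining ring atoms at two points.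

Those two points are the bonds that break: C3-C8 at the carbonyl carbon and C7-O4 at the ring oxygen. No new single bond forms anywhere in the step, and each remaining change is one of bond order. O4-C8 rises to a double bond, which gives carbon dioxide, `O=C=O`. C3-C5 and C9-C7 each rise to a double bond, and C5-C9 drops to a single bond. The second product, `[CH2:7]=[C:9](Cl)[C:5](=[CH2:3])c1ccccn1`, is an open-chain diene with C3 and C7 as its two methylene ends, the pyridine ring on C5 and the chlorine atom on C9.

Gas phase, electronic energies, barriers from the reactant at its lowest located minimum; the geometries come from B3LYP-D3(BJ)/def2-SVP. This step's barrier reads 42.9 kcal/mol at B3LYP-D3(BJ)/def2-SVP and 39.3 kcal/mol at B3LYP-D3(BJ)/def2-TZVP, a move by -3.6 kcal/mol. Its class, 476 steps computed alike, has a median of -2.9 kcal/mol for that change, with eight of ten from -3.5 kcal/mol to -2.3 kcal/mol: this step lies under the lower end of that span. Add the class's median to a barrier at B3LYP-D3(BJ)/def2-SVP: in eight of ten or more of these steps the sum lay within 0.6 kcal/mol of the barrier at B3LYP-D3(BJ)/def2-TZVP; on a next step of the class allow for as much. This step's own sum, 40.0 kcal/mol, misses its barrier at B3LYP-D3(BJ)/def2-TZVP by 0.7 kcal/mol: more than the allowance.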